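`CCC/[C:3]([CH-:6][N+:1]#[C:9]C)=[N:4]\C`

How far has the C9-N4 bond formed at the transition state of this ring closure, and how high is the barrier to reach it?

The step as drawn is `CCC/[C:3]([CH-:6][N+:1]#[C:9]C)=[N:4]\C>>CCC[c:3]1[cH:6][n:1][c:9](C)[n:4]1C`. The step drawn here, read from left to right, is a ring closure of a C-imidoyl nitrile ylide to an imidazole.

The structures give the frame of the answer. The open chain runs from N4 through C3, C6 and N1 to C9, so joining C9 to N4 closes a five-membered ring. One bond forms, C9-N4, and no drawn bond breaks. N4 carries a methyl group, C3 a propyl group, C9 a methyl group and C6 a single hydrogen. N1 bears the formal positive charge and C6 the formal negative one. In the reactant, C3-N4 is drawn double, C9-N1 triple and C6-C3 single.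

Three questions stay open. How long is the new contact at the transition state? How far have the bonds along the chain moved? Does charge pass between the two atoms that close the ring?

The optimised transition state has C9-N4 at 2.64 Å at the transition state, and the ring ends up with C9-N4 at 1.38 Å at the product end of the path. Charges are IAO charges and bond orders are Wiberg bond orders in the IAO basis, at B3LYP-D3(BJ)/def2-SVP. The calculation finds a bond order of 0.17 for C9-N4 at the transition state, and C9-N4 stands at 8% of its change in bond order. The bonds along the chain stand at a bond order of 1.14 for C6-C3, a bond order of 2.07 for C9-N1 and a bond order of 1.72 for C3-N4. This is an early transition state.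

The two ring-closing atoms start with a charge of 0.02 e on C9 at the reactant end of the path and a charge of -0.32 e on N4. They then carry a charge of 0.08 e on C9 at the transition state and a charge of -0.33 e on N4.

How high is the climb? The level is ωB97M-V/def2-TZVP//B3LYP-D3(BJ)/def2-SVP in the gas phase and the energies are given in free energy (harmonic, 1 atm), unless something else is named; a barrier is counted from the minimum at the reactant end of the path. The climb comes out as a barrier of 2.2 kcal/mol in free energy (harmonic, 1 atm) above the minimum at the reactant end of the path at ωB97M-V/def2-TZVP//B3LYP-D3(BJ)/def2-SVP in the gas phase. Does a continuum medium move it? Going from the gas phase to the SMD (solvation model based on density) continuum model of acetonitrile at B3LYP-D3(BJ)/def2-SVP, in electronic energy, moves the barrier, counted from the reactant at its lowest located minimum, by 0.8 kcal/mol, which counts as about the same.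

Where does the step end? It closes with a -63.1 kcal/mol reaction energy in free energy (harmonic, 1 atm) between the minima at the two ends of the path at ωB97M-V/def2-TZVP//B3LYP-D3(BJ)/def2-SVP in the gas phase.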